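`Fc1ccccc1/[CH:2]=[CH:7]/[CH2:9][O:1][C:6](C(Cl)(Cl)Cl)=[NH:8]`

On the board we see a fluorophenyl ring on C2 and a trichloromethyl group on C6, in the step as drawn: `Fc1ccccc1/[CH:2]=[CH:7]/[CH2:9][O:1][C:6](C(Cl)(Cl)Cl)=[NH:8]>>Fc1ccccc1[C@H:2]([NH:8][C:6](C(Cl)(Cl)Cl)=[O:1])[CH:7]=[CH2:9]`. C2 is double-bonded to C7, and C7 is joined to the methylene carbon C9. C9 carries O1, O1 is bonded to C6, and C6 is double-bonded to N8, which bears one hydrogen. Going across the arrow, N8-C2 forms and O1-C9 breaks. C6-O1 rises to a double bond, N8-C6 drops to a single bond, C9-C7 rises to a double bond, and C7-C2 drops to a single bond. As drawn, from left to right, this step is a [3,3]-sigmatropic rearrangement of an allylic imidate to an amide (the Overman type).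

Before we bring in any numbers, let us recall how a forecaster read these structures. The forecaster reasoned that the change from imidate to amide should release energy, and that the transition state should lie early for that reason. The forecaster argued that the trichloromethyl group should help the oxygen side carry negative charge as O1-C9 loosens. The forecaster expected the fluorophenyl ring on C2 to stabilise positive charge on the allyl fragment, so that O1-C9 should change before N8-C2. Even so, the forecaster expected a single smooth stage with one transition state. For the barrier, the forecaster guessed a figure for a thermal rearrangement that would need heating.

Now we turn to the calculation, which has the six reacting atoms in a chair at the transition state. We write our conventions at the top of the board. What follows is electronic energy at B3LYP-D3(BJ)/def2-SVP in the gas phase wherever nothing else is named, with each barrier counted from the minimum at the reactant end of the path. By bond order is meant the Wiberg bond order in the IAO basis.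

Where does the transition state lie? The transition state comes at 43% of the stretch of the path in which the bonds change. How high is the climb to it? The calculation gives a barrier of 34.8 kcal/mol in electronic energy above the minimum at the reactant end of the path at ωB97M-V/def2-TZVP//B3LYP-D3(BJ)/def2-SVP in the gas phase. Right beside it we write a barrier of 28.7 kcal/mol in electronic energy above the minimum at the reactant end of the path at B3LYP-D3(BJ)/def2-SVP in the gas phase. The blind forecast of 26.0 kcal/mol for the barrier in electronic energy above the minimum at the reactant end of the path at B3LYP-D3(BJ)/def2-SVP in the gas phase came out 2.7 kcal/mol too low.

We put our finger on N8-C2 and O1-C9: at 49% of the stretch of the path in which the bonds change the electronic energy at B3LYP-D3(BJ)/def2-SVP in the gas phase is 28.3 kcal/mol above the minimum at the reactant end of the path, with N8-C2 at 2.19 Å (bond order 0.33), O1-C9 at 2.13 Å (0.24). The blind forecast that the transition state would be early does not hold: judged by how far the bond changes have come at the transition state, 46% on average (under 40% early, over 60% late), the transition state is central; the per cent of the stretch says where it lies on the way, which is another measure.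

Do N8-C2 and O1-C9 change together, or one after the other? The blind forecast that O1-C9 would change before N8-C2 along the path holds: along the path N8-C2 lags behind O1-C9. O1-C9 is half changed at 33% of the stretch of the path in which the bonds change, and N8-C2 is half changed at 61% of that stretch. The blind forecast that the path would run in one stage holds: the path has a single stage.

Then we turn again to N8-C2 and O1-C9: at 97% of the stretch of the path in which the bonds change the electronic energy at B3LYP-D3(BJ)/def2-SVP in the gas phase is 7.7 kcal/mol above the minimum at the reactant end of the path, with N8-C2 at 1.59 Å (bond order 0.86), O1-C9 at 2.50 Å (0.03). At 97% of that stretch the path is not yet at its end: the energy there lies 21.7 kcal/mol above the minimum at the product end of the path. The step as a whole carries a reaction energy in electronic energy between the minima at the two ends of the path at B3LYP-D3(BJ)/def2-SVP in the gas phase that comes to -14.0 kcal/mol.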